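Question: for the addition of `[NH2:9]O` to `C[N:6]=[O:2]`, which bonds change, and how high is the barrier at each of the levels applied to the optimised structures?

Answer. Two bonds have to be made, N6-N9 and O2-H9, and one has to be broken, N9-H9. The labelled reaction is `C[N:6]=[O:2].O[NH2:9]>>C[N:6]([OH:2])[NH:9]O`. In `C[N:6]=[O:2]` the nitrogen N6 carries a methyl group and is doubly bonded to O2. In `O[NH2:9]` the nitrogen N9 carries a hydroxyl group and the hydrogen H9. In the product `C[N:6]([OH:2])[NH:9]O` the two nitrogen atoms are joined and the former H9 sits on O2. N6-O2 drops to a single bond. All of this happens in the same step. At the saddle point the reacting atoms N6, O2, H9 and N9 form a ring of four atoms.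

The saddle point and the minima on both sides were optimised at B3LYP-D3(BJ)/def2-SVP in the gas phase. Every other level is a single point on those structures. What is open is this: how high is the barrier at the level of the geometries, what does each other level give for it, and by how much does each differ from the geometries' own level?

On the convention, barriers are counted from the separated molecules; unless something else is named they are given in electronic energy, in the gas phase, at B3LYP-D3(BJ)/def2-SVP. For this four-membered saddle point, the barrier in electronic energy above the separated molecules in the gas phase, always with the saddle point and the minima on both sides as optimised at B3LYP-D3(BJ)/def2-SVP, comes to 31.0 kcal/mol at B3LYP-D3(BJ)/def2-SVP, 34.2 kcal/mol at B3LYP/def2-SVP, 32.9 kcal/mol at M06-2X/def2-TZVP and 33.3 kcal/mol at ωB97M-V/def2-TZVP.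

Now the shifts, taken in the same order of levels. With the dispersion-free variant in the same basis set, set against B3LYP-D3(BJ)/def2-SVP, B3LYP/def2-SVP//B3LYP-D3(BJ)/def2-SVP raises the barrier, counted from the separated molecules, by 3.2 kcal/mol, both in electronic energy in the gas phase. For the next level, set against B3LYP-D3(BJ)/def2-SVP, M06-2X/def2-TZVP//B3LYP-D3(BJ)/def2-SVP raises the barrier, counted from the separated molecules, by 1.9 kcal/mol, both in electronic energy in the gas phase. For the remaining level, set against B3LYP-D3(BJ)/def2-SVP, ωB97M-V/def2-TZVP//B3LYP-D3(BJ)/def2-SVP raises the barrier, counted from the separated molecules, by 2.3 kcal/mol, both in electronic energy in the gas phase.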